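`CC(=O)/[CH:5]=[CH:8]/[CH2:4][O:9][C:6](C)=[CH2:7]`

One bond has to be made and one broken: C7-C5 forms and O9-C4 breaks. In the same step C6-O9 rises to a double bond, C4-C8 rises to a double bond, C7-C6 drops to a single bond and C8-C5 drops to a single bond. For the acetyl member the whole change reads `CC(=O)/[CH:5]=[CH:8]/[CH2:4][O:9][C:6](C)=[CH2:7]>>CC(=O)[C@H:5]([CH2:7][C:6](C)=[O:9])[CH:8]=[CH2:4]`.

What separates the two reactions? One group, the one on C5. The acetyl member `[CH2:7]=[C:6](C)[O:9][CH2:4]/[CH:8]=[CH:5]/C(C)=O` carries an acetyl group there, and the cyclobutyl member `[CH2:7]=[C:6](C)[O:9][CH2:4]/[CH:8]=[CH:5]/C1CCC1` carries a cyclobutyl ring. C5 is an atom that gains a bond, so the change sits directly on a reacting atom.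

How high is the barrier with each group in place? What follows is electronic energy at ωB97M-V/def2-TZVP on geometries from B3LYP-D3(BJ)/def2-SVP in the gas phase wherever nothing else is named, with each barrier counted from the reactant at its lowest located minimum. From the acetyl member to the cyclobutyl member the barrier in electronic energy above the reactant at its lowest located minimum at ωB97M-V/def2-TZVP//B3LYP-D3(BJ)/def2-SVP in the gas phase goes down by 1.2 kcal/mol, from 36.2 kcal/mol to 35.0 kcal/mol.

What shape do the reacting atoms take at each transition state? In both members they form a ring of six atoms in a boat, and in the acetyl member the shape is also s-cis. The bond orders are of Wiberg's kind, in the IAO basis, at B3LYP-D3(BJ)/def2-SVP.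

The bond to ask about is C7-C5, on the atom that carries the group. How far has it come, set against O9-C4, in each member? At the transition state of the acetyl member, C7-C5 is less advanced than O9-C4, and at the transition state of the cyclobutyl member, O9-C4 is further along than C7-C5.

Do the two members part ways in the lengths of these bonds, or in their progress? The two members are about the same in the C7-C5 distance, the O9-C4 distance, the mean share of their change in bond order that the two forming and breaking bonds have made and the synchronicity, all at the transition state. And where along the reaction does this point lie? The transition state is central in both members.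

Where does the step end? Both products carry a carbon-oxygen double bond at C6 and a terminal double bond between C4 and C8. The reaction energy in electronic energy between the separate, relaxed molecules of the two sides at ωB97M-V/def2-TZVP//B3LYP-D3(BJ)/def2-SVP in the gas phase for the acetyl member, -20.2 kcal/mol, is lower than that for the cyclobutyl member, -18.9 kcal/mol.

One pair of barriers remains to set side by side: the barrier in electronic energy above the reactant at its lowest located minimum at B3LYP-D3(BJ)/def2-SVP in the gas phase for the acetyl member, 29.2 kcal/mol, and that for the cyclobutyl member, 29.3 kcal/mol, are about the same.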